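In `C[C:9](C(F)(F)F)=[CH2:8].Fc1cc(F)cc([C:4](=[O:5])[O:3][OH:2])c1>>C[C@:9]1(C(F)(F)F)[CH2:8][O:2]1.Fc1cc(F)cc([C:4]([OH:5])=[O:3])c1`, the bonds to be made are C8-O2, C9-O2 and H2-O5, and those to be broken are O2-H2 and O2-O3. The step drawn here, read from left to right, is an epoxidation of an alkene by a peracid (the Prilezhaev reaction). Two molecules stand on the left. The alkene `[CH2:8]=[C:9](C)C(F)(F)F` has its carbon-carbon double bond between C8 and C9. C8 is a methylene end with two hydrogens, and C9 bears a methyl group and a trifluoromethyl group. The peracid `[O:5]=[C:4]([O:3][OH:2])c1cc(F)cc(F)c1` is built on a benzene ring with two fluorine atoms, each meta to the ring carbon that bears C4. C4 is double-bonded to O5 and single-bonded to O3; O3 is bonded to O2, and O2 carries H2. Two molecules stand on the right as well. The epoxide `C[C@:9]1(C(F)(F)F)[CH2:8][O:2]1` has a three-membered ring of two carbons and one oxygen. O2 passes from O3 to the alkene carbons and is bonded there to both C8 and C9, while C8-C9 drops to a single bond. In the epoxide, C9 has four different neighbours: the methyl group, the trifluoromethyl group, C8 and O2. The product is drawn with one configuration at that centre. The other product, `[O:3]=[C:4]([OH:5])c1cc(F)cc(F)c1`, is a carboxylic acid. H2 passes from O2 to O5. At C4, O3-C4 rises to a double bond and C4-O5 drops to a single bond, which leaves O5 as the hydroxyl oxygen of the acid. Electronic energies in the gas phase are used throughout; both levels are run on one set of geometries, from B3LYP-D3(BJ)/def2-SVP; by reaction energy is meant the difference between the separate, relaxed molecules of the two sides. For this step the calculation gives a reaction energy of -54.3 kcal/mol at M06-2X/def2-TZVP and of -51.0 kcal/mol at ωB97M-V/def2-TZVP: a shift of +3.3 kcal/mol. Among the 503 steps counted for this class, shifts run from +2.5 kcal/mol to +3.8 kcal/mol in eight cases of ten, with a median of +3.1 kcal/mol; among those counted, this step lies inside that span. For a further step in this class, the estimate of the reaction energy at ωB97M-V/def2-TZVP is the value at M06-2X/def2-TZVP plus 3.1 kcal/mol, with a margin of 0.7 kcal/mol, as far as that span reaches from the median; what the margin covers is the shift's spread among the counted steps, not the error of either level. Worked on this step, -54.3 kcal/mol plus 3.1 kcal/mol makes -51.2 kcal/mol; the value computed at ωB97M-V/def2-TZVP is -51.0 kcal/mol, a gap of 0.2 kcal/mol, inside the margin.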